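The forecaster could see the two reactants, `C/[CH:2]=[CH:6]\O` and `N[NH:1][CH:8]=O`, the single product `C[C@@H:2]([CH:8]=O)[C@H:6](O)[NH:1]N`, and the list of bonds that change. It could see no geometry of the saddle point and no energy of any kind.

The drawn structures say this much. C2 and C6 are the two carbons of the enol double bond, and C6 carries the hydroxyl group. N1 is the hydrazide nitrogen, and C8 is the formyl carbon attached to it. In the product the formyl group sits on C2 and the hydrazine nitrogen sits on C6. So C2-C8 forms, C6-N1 forms, and N1-C8 breaks. The four reacting atoms make up a ring of four atoms at the transition state.

The forecaster reasoned that a ring this small would give poor orbital overlap. It reasoned too that the stabilisation of the amide bond would have to be given up, and that the formyl carbonyl would be pushed out of conjugation. For these reasons the forecaster expected a costly step. The forecaster thought that the oxygen on C6 would make C2 the nucleophilic carbon of the enol, so C2 was expected to reach for C8 while N1-C8 would be only partly stretched. The forecaster judged that the product would be not much stabilised against the reactants, so it expected a transition state of central position. Its guesses for the two lengths, C2-C8 and N1-C8, were expected to suit such a middle position.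

Now the geometry. The saddle point of the calculation shows lengths of 1.71 Å for C2-C8 and 2.14 Å for C6-N1 and 1.55 Å for N1-C8 at the transition state. To put these lengths into bonding terms a convention is needed: by bond order is meant the Wiberg bond order in the IAO basis, by charge the IAO charge, at B3LYP-D3(BJ)/def2-SVP on the data set's geometries. On how far each bond has come: C2-C8 stands at 69% of its change in bond order at the transition state, and N1-C8 stands at 35% of its change in bond order. For the second new bond, C6-N1 stands at 33% of its change in bond order. Over the set, on average the three forming and breaking bonds stand at 46% of their change in bond order. The old double bond of the enol shows a bond order of 1.15 for C6-C2. The four ring atoms alternate in sign, with a charge of -0.22 e on C2 and a charge of 0.26 e on C8. The other pair carries a charge of -0.28 e on N1 and a charge of 0.22 e on C6.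

Next the energies, and a word on how they are counted: energies are given in electronic energy at B3LYP-D3/TZVP in the gas phase, unless something else is named, and a barrier is counted from the separate reactants, each as the data set optimised it on its own. The energies are the RGD1 data set's own, at B3LYP-D3/TZVP; the set assigned the saddle point to this reaction with a trained classifier and reports no path followed from it at a DFT level; bond orders and charges are ours, at B3LYP-D3(BJ)/def2-SVP on the data set's geometries. For the forward step the calculation gives a barrier of 45.6 kcal/mol in electronic energy at B3LYP-D3/TZVP in the gas phase (above the separate reactants, each as the data set optimised it on its own). Between the two sides it gives a reaction energy of -6.4 kcal/mol in electronic energy at B3LYP-D3/TZVP in the gas phase (between the molecules of the two sides, each as the data set optimised it on its own). For the back reaction it gives a reverse barrier of 52.0 kcal/mol in electronic energy at B3LYP-D3/TZVP in the gas phase (above the product as the data set optimised it on its own).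

That leaves the four guesses, one at a time. On the height of the step: the blind forecast of 42.0 kcal/mol for the barrier in electronic energy at B3LYP-D3/TZVP in the gas phase (above the separate reactants, each as the data set optimised it on its own) came out 3.6 kcal/mol too low. On the new carbon-carbon bond: the blind forecast of 2.05 Å for C2-C8 at the transition state came out 0.34 Å too long. On the breaking amide bond: the forecast of 1.80 Å for N1-C8 came out 0.25 Å too long. On where the saddle point lies between the two sides: the blind forecast that the transition state would be central holds: the transition state is central.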